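The bonds to be made and broken are read from the drawn reaction, `CNC(=O)[C@H]1C[C@H:4]2[CH:3]=[CH:9][C@@H:7]1[C:8](=O)[O:6]2>>O=[C:8]=[O:6].CNC(=O)[C@H]1C[CH:4]=[CH:3][CH:9]=[CH:7]1`. The step drawn here, read from left to right, is a retro-Diels-Alder loss of carbon dioxide from the bicyclic adduct of a 2-pyrone and an alkene. Two bonds break, C7-C8 and C4-O6, and no bond forms between atoms that were apart in the reactant. The reactant is built on a six-membered carbocycle with one carbon-carbon double bond. C4 and C7 are its bridgeheads, spanned by the lactone link of C8 and O6, and C8 also carries the carbonyl oxygen. C4 bears one hydrogen, O6, C3 and a methylene carbon. C7 bears one hydrogen, C8, C9 and the ring carbon that holds the methylamide group. Both bridgeheads are stereocentres in the reactant and alkene carbons in the product. C3-C4 rises to a double bond, C7-C9 rises to a double bond, and C9-C3 drops to a single bond, which gives the carbocycle a conjugated diene. O6-C8 rises to a double bond, and C8 departs with its two oxygens as carbon dioxide. The structures are the gas-phase ones throughout, and a solvent model is laid on them in single-point calculations; one level serves throughout, B3LYP-D3(BJ)/def2-SVP, and the energies are electronic; barriers are heights above the reactant at its lowest located minimum. In a conductor-like polarizable continuum model of acetonitrile this step's barrier is 28.7 kcal/mol; in the SMD (solvation model based on density) continuum model of acetonitrile it is 29.0 kcal/mol, and the shift is +0.3 kcal/mol. Across the 400 steps counted in this class, the barrier shifts by a median of +0.3 kcal/mol, in eight of ten steps by +0.1 kcal/mol to +0.4 kcal/mol; this step, itself counted, lies within that span. Turning to a further step of this class, the barrier in the SMD model of acetonitrile is estimated as the one in the conductor-like model of acetonitrile plus 0.3 kcal/mol; the margin that goes with the estimate is 0.2 kcal/mol (so far does the span reach from its median); the margin speaks of the shift alone and leaves open whether either model is right; at 0.2 kcal/mol the margin is over half of the median's 0.3 kcal/mol: the rule says which way the barrier shifts rather than how far. Put to this step, the rule gives 28.7 kcal/mol plus 0.3 kcal/mol, or 29.0 kcal/mol: to the tenth the barrier computed in the SMD model of acetonitrile; without the 0.3 kcal/mol of the rule the gap is 0.3 kcal/mol.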